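Let us take this case slowly, and start with what the forecaster could see. It had the two drawn structures, `C/[CH:7]=[C:3](\[C:5](N)=N\N)[NH2:6]` and `C[CH:7](/[C:5](N)=N/N)[C-:3]=[NH2+:6]`, the list of bonds that change, and the question. It had no geometry, no energy and no bond order from any calculation.

What do the drawings tell you? In the reactant C3 carries the amino nitrogen N6 and the carbon C5, and it is doubly bonded to C7, which bears a methyl group and a hydrogen. In the product C5 stands on C7. So C5-C3 breaks and C5-C7 forms. C3 is left with two neighbours and a formal negative charge, next to a formally positive N6. The three carbons C3, C5 and C7 make up a ring of three atoms as the group moves across.

How did the forecast run from there? The forecaster reasoned that a carbon-carbon pi bond and the conjugation of the reactant would be given up. It thought that only donation from the lone pair on N6 would compensate at C3. The forecaster held that a migrating carbon of this kind would move less readily than a hydrogen, and that it would need a bridged arrangement with partial bonds to both ends. It therefore expected a very high barrier. The forecaster also expected a late transition state that would look like the product, with the breaking bond stretched well beyond a single bond and the forming bond expected to be already fairly short.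

Now to the calculation, geometry before energy. The bond to be given up starts as C5-C3 at 1.49 Å at the reactant end of the path. At the saddle point the calculation gives lengths of 1.77 Å for C5-C7 and 1.60 Å for C5-C3 at the transition state. The new bond ends as C5-C7 at 1.52 Å at the product end of the path.

How far has each bond come? A word on definitions: the bond orders are of Wiberg's kind, in the IAO basis and the charges are IAO charges, at B3LYP-D3(BJ)/def2-SVP. By that measure C5-C7 has covered 56% of the way to its product bond order at the transition state, and C5-C3 has covered 28% of the way to its product bond order. The calculation also finds that on average the two forming and breaking bonds stand at 42% of their change in bond order. As for the course of the path, the path has a single stage.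

How high is the climb? Here the convention has to be stated: what follows is electronic energy at M06-2X/def2-TZVP on geometries from B3LYP-D3(BJ)/def2-SVP in the gas phase wherever nothing else is named, with each barrier counted from the minimum at the reactant end of the path. The calculation gives a 67.1 kcal/mol barrier in electronic energy above the minimum at the reactant end of the path at M06-2X/def2-TZVP//B3LYP-D3(BJ)/def2-SVP in the gas phase.

That leaves the guesses, one at a time. On the barrier, the blind forecast of 68.0 kcal/mol for the barrier in electronic energy above the minimum at the reactant end of the path at M06-2X/def2-TZVP//B3LYP-D3(BJ)/def2-SVP in the gas phase came out 0.9 kcal/mol too high, which counts as a hit. On the place of the saddle point along the path, the blind forecast that the transition state would be late does not hold: the transition state is central. On the forming bond, the blind forecast of 1.90 Å for C5-C7 at the transition state came out 0.13 Å too long, which counts as a hit. On the breaking bond, the forecast of 2.05 Å for C5-C3 came out 0.45 Å too long.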